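A forecaster who meets this step has the drawn structures, the bonds that change and the method to be used, and no number of the calculation lies before it. What can be read off the drawing is therefore all there is to start from. The drawing is this one: `CC[C@@:6]1(C2OCCO2)[CH2:5][C:8](=O)[O:4]1>>CC[C:6](C1OCCO1)=[CH2:5].O=[C:8]=[O:4]`. The step drawn here, read from left to right, is a loss of carbon dioxide from a beta-lactone ([2+2] cycloreversion to an alkene).

The lactone ring has four members. C6 carries an ethyl group and a dioxolanyl group, C5 is a methylene carbon, C8 is the carbonyl carbon, and O4 is bonded to C8 and C6. Two bonds break, C5-C8 and C6-O4. C5-C6 rises to a double bond in the alkene, and O4-C8 rises to a double bond in the carbon dioxide. C8 keeps its carbonyl oxygen and leaves with O4. What the drawing leaves open is how the two cuts share the work, how far they have gone at the top of the path, and what the climb costs.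

The forecaster reasoned that the two cuts would be uneven. It expected the stretching of C6-O4 to build positive character on C6. The ethyl group should stabilize that charge, and the forecaster mistakenly thought that the acetal carbon should tolerate it through lone-pair participation, though that carbon is saturated and the lone pairs of its oxygens are not conjugated with C6. The departing carboxylate fragment should hold the negative charge on O4 and the carbonyl oxygen. The forecaster concluded that C6-O4 should be the long bond at the transition state, and that C5-C8 should be only partly stretched. It guessed a length for each of the two. The forecaster reasoned that substitution at the carbon bearing the ring oxygen should lower the barrier. It judged that the help of the ethyl group and the inductive drag of the acetal would together fix a figure for that barrier. The forecaster thought the transition state would be central because one bond should be largely broken while the other would be only partly stretched.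

Each of these points can now be tested, one at a time. Does the motion at the top of the path involve both bonds? The structure found there has a single imaginary frequency of 712i cm-1. Of the stretching of the two breaking bonds in the imaginary mode, C5-C8 makes up 69%.

What has to be known next is how far each bond has stretched. The carbon-carbon bond comes up for measurement. The optimised structures have C5-C8 measuring 1.52 Å at the reactant end of the path and C5-C8 measuring 1.76 Å at the transition state. The forecast of 1.85 Å for C5-C8 came out 0.09 Å too long, which counts as a hit. For the carbon-oxygen bond the same two points give C6-O4 measuring 1.48 Å at the reactant end of the path and C6-O4 measuring 2.21 Å at the transition state. On the carbon-oxygen distance, the forecast of 2.15 Å for C6-O4 came out 0.06 Å too short, which counts as a hit.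

How much of each bond is left there? That needs a scale: by bond order is meant the Wiberg bond order in the IAO basis, by charge the IAO charge, at B3LYP-D3(BJ)/def2-SVP. The bond order of C6-O4 at the transition state, 0.15, is smaller than that of C5-C8, 0.58. The two bonds that end up double show a C5-C6 bond order of 1.25 at the transition state and an O4-C8 bond order of 1.47. How much of the whole road has each breaking bond covered? C5-C8 has covered 39% of the way to its product bond order, and C6-O4 has covered 82% of the way to its product bond order. The two breaking bonds have made 61% of their change in bond order on average. The blind forecast that the transition state would be central does not hold: this is a late transition state.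

Which bond moves ahead, and does the path pause anywhere? Along the path C6-O4 changes before C5-C8, and the path runs in one stage.

Where does the charge go along the way? The calculation has -0.38 e on O4 at the reactant end of the path and -0.55 e on O4 at the transition state. For C6 the values are 0.21 e on C6 at the reactant end of the path and 0.23 e on C6 at the transition state.

What remains is the cost. Energies are given in free energy (harmonic, 1 atm) at PBE0-D3(BJ)/def2-TZVP//B3LYP-D3(BJ)/def2-SVP in the gas phase, unless something else is named, and a barrier is counted from the reactant at its lowest located minimum. The whole step comes with a -15.8 kcal/mol reaction energy in free energy (harmonic, 1 atm) between the separate, relaxed molecules of the two sides at PBE0-D3(BJ)/def2-TZVP//B3LYP-D3(BJ)/def2-SVP in the gas phase. Does a surrounding medium matter for the climb? Going from the gas phase to a conductor-like polarizable continuum model of acetonitrile at B3LYP-D3(BJ)/def2-SVP, in electronic energy, lowers the barrier, counted from the reactant at its lowest located minimum, by 2.3 kcal/mol. Going from the gas phase to the SMD (solvation model based on density) continuum model of acetonitrile at B3LYP-D3(BJ)/def2-SVP, in electronic energy, lowers the barrier, counted from the reactant at its lowest located minimum, by 2.0 kcal/mol. How high is the barrier itself, and how much does the answer depend on the functional? With the saddle point and the minima on both sides kept as optimised at B3LYP-D3(BJ)/def2-SVP, the barrier in free energy (harmonic, 1 atm) above the reactant at its lowest located minimum in the gas phase comes to 32.1 kcal/mol at B3LYP-D3(BJ)/def2-SVP, 39.9 kcal/mol at M06-2X/6-31G(d), 37.3 kcal/mol at PBE0-D3(BJ)/def2-SVP, 38.9 kcal/mol at ωB97X-D/def2-SVP and 34.7 kcal/mol at PBE0-D3(BJ)/def2-TZVP. The blind forecast of 36.0 kcal/mol for the barrier in free energy (harmonic, 1 atm) above the reactant at its lowest located minimum at PBE0-D3(BJ)/def2-TZVP//B3LYP-D3(BJ)/def2-SVP in the gas phase came out 1.3 kcal/mol too high, which counts as a hit.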